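Which orientation of addition of the diazo compound `C[C:2](C)=[N+:8]=[N-:5]` across the triple bond of `O=[N+]([O-])c1ccc(C[C:4]#[CH:3])cc1` has the lower barrier, and what distinguishes the two transition states?

Begin with the drawn structures. In the diazo compound, C2 carries two methyl groups and is bonded to N8, which is bonded to the terminal N5. In the alkyne, C3 carries a hydrogen and C4 carries a methylene group. That methylene group leads to a benzene ring, and the nitro group stands on this ring, opposite the methylene group.

Two bonds form on each path, and a ring of five atoms closes. On the substituted carbon at carbon path, `C[C:2](C)=[N+:8]=[N-:5].O=[N+]([O-])c1ccc(C[C:4]#[CH:3])cc1>>C[C:2]1(C)[N:8]=[N:5][CH:3]=[C:4]1Cc1ccc([N+](=O)[O-])cc1`, C2-C4 and N5-C3 form, and the product `C[C:2]1(C)[N:8]=[N:5][CH:3]=[C:4]1Cc1ccc([N+](=O)[O-])cc1` has C4 next to C2. On the substituted carbon at nitrogen path, `C[C:2](C)=[N+:8]=[N-:5].O=[N+]([O-])c1ccc(C[C:4]#[CH:3])cc1>>C[C:2]1(C)[N:8]=[N:5][C:4](Cc2ccc([N+](=O)[O-])cc2)=[CH:3]1`, C2-C3 and N5-C4 form, and the product `C[C:2]1(C)[CH:3]=[C:4](Cc2ccc([N+](=O)[O-])cc2)[N:5]=[N:8]1` has C4 next to N5. C2-N8 drops to a single bond and C3-C4 drops to a double bond on both paths.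

The forecaster reasoned that the two methyl groups would make C2 the nucleophilic end of the diazo partner. The forecaster thought that the methylene group would insulate the triple bond from the nitro group. It reasoned that C3 would be the more exposed and more electrophilic alkyne carbon. From this one would expect C2 to pair with C3 and N5 to pair with C4. The forecaster argued that C2 meeting C4 would push the two methyl groups against the benzylic group. The forecaster expected that the substituted carbon at nitrogen path would have the lower barrier, and it expected a moderate gap.

Unless something else is named, barriers are counted from the separated molecules and given in electronic energy, in the gas phase, at ωB97M-V/def2-TZVP//B3LYP-D3(BJ)/def2-SVP. The blind forecast that the substituted carbon at nitrogen path would have the lower barrier holds: the barrier in electronic energy above the separated molecules at ωB97M-V/def2-TZVP//B3LYP-D3(BJ)/def2-SVP in the gas phase on the substituted carbon at nitrogen path, 11.5 kcal/mol, is lower than that on the substituted carbon at carbon path, 12.8 kcal/mol. On the size of the gap, the blind forecast of 3.0 kcal/mol for the gap by which the substituted carbon at nitrogen path would lie below the other, both barriers taken in electronic energy above the separated molecules at ωB97M-V/def2-TZVP//B3LYP-D3(BJ)/def2-SVP in the gas phase, came out 1.7 kcal/mol too large, which counts as a hit.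

Now each transition state in turn. The bond orders are of Wiberg's kind, in the IAO basis and the charges are IAO charges, at B3LYP-D3(BJ)/def2-SVP. In each of them the reacting atoms form a ring of five atoms, and the transition state is early in both paths. C2-C4 has covered 28% of the way to its product bond order at the transition state of the substituted carbon at carbon path, and N5-C3 has covered 24% of the way to its product bond order. Turning to the other orientation, C2-C3 has covered 28% of the way to its product bond order at the transition state of the substituted carbon at nitrogen path, and N5-C4 has covered 21% of the way to its product bond order.

The verdict of the calculation comes next. The substituted carbon at nitrogen path is favoured over the substituted carbon at carbon path, of the paths computed: the barrier in electronic energy above the separated molecules at ωB97M-V/def2-TZVP//B3LYP-D3(BJ)/def2-SVP in the gas phase of the substituted carbon at nitrogen path lies 1.3 kcal/mol below that of the substituted carbon at carbon path.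

What separates the two transition states? At the diazo end, the charge on C2 at the transition state of the substituted carbon at carbon path, 0.03 e, and that at the transition state of the substituted carbon at nitrogen path, 0.05 e, are about the same, and the charge on N5 at the transition state of the substituted carbon at carbon path, -0.10 e, is more positive than that at the transition state of the substituted carbon at nitrogen path, -0.14 e. The alkyne carbons show a charge of -0.08 e on C4 at the transition state of the substituted carbon at carbon path and a charge of -0.25 e on C3. The rival structure has a charge of -0.26 e on C3 at the transition state of the substituted carbon at nitrogen path and a charge of -0.06 e on C4.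

The two products come next: the reaction energy in electronic energy between the separate, relaxed molecules of the two sides at ωB97M-V/def2-TZVP//B3LYP-D3(BJ)/def2-SVP in the gas phase on the substituted carbon at carbon path, -60.4 kcal/mol, and that on the substituted carbon at nitrogen path, -61.0 kcal/mol, are about the same. A last pair of barriers remains: the barrier in electronic energy above the separated molecules at B3LYP-D3(BJ)/def2-SVP in the gas phase on the substituted carbon at carbon path, 9.5 kcal/mol, and that on the substituted carbon at nitrogen path, 8.5 kcal/mol, are about the same.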